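The first thought on seeing the structures concerns which end of one molecule meets which end of the other: `COC(=O)[C:6](C(C)=O)=[N+:7]=[N-:9].N#C[C:8](C#N)=[CH2:3]>>COC(=O)[C@:6]1(C(C)=O)[N:7]=[N:9][C:8](C#N)(C#N)[CH2:3]1`. As drawn, from left to right, this step is a 1,3-dipolar cycloaddition of a diazo compound to an alkene. Partner A is `COC(=O)[C:6](=[N+:7]=[N-:9])C(C)=O`, which bears C6, N7 and N9, and partner B is `[CH2:3]=[C:8](C#N)C#N`, which bears C3 and C8.

The drawing can be read atom by atom. C6 carries the ester group and the acetyl group and is joined to N7, and N7 is joined to N9 at the end of the chain. The formal positive charge stands on N7 and the formal negative charge on N9. C3 is a methylene end, while C8 carries two cyano groups. Two bonds form, C6-C3 and N9-C8. C6-N7 drops to a single bond, and C3-C8 drops to a single bond. The product is a five-membered ring of C6, N7, N9, C8 and C3, and that ring holds a nitrogen-nitrogen double bond.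

The forecaster reasoned that polarity would decide which ends meet. It reasoned that the two cyano groups on C8 would make C3 the electrophilic terminus. C8 should then be the carbon best able to carry negative charge. The diazo carbon C6 was thought to be the nucleophilic end of partner A. The forecaster concluded that C6-C3 should run ahead and that N9-C8 should trail. The forecaster judged that the ester group and the acetyl group would pull electron density out of C6. Partner A should then be a comparatively poor nucleophile. The forecaster argued that the strongly electrophilic partner B should largely compensate for this. The forecaster inferred a definite barrier above the complex of the two partners from that balance. At the saddle point one would expect C6-C3 to be well advanced and N9-C8 to be long and only loosely engaged. A distance for each of the two contacts was guessed from this picture. The forecaster concluded that one leading bond and one lagging bond would give a transition state central overall.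

The calculation starts from the frontier orbitals of the separate molecules. Unless something else is named, an energy here is an electronic energy at PBE0-D3(BJ)/def2-TZVP on geometries from B3LYP-D3(BJ)/def2-SVP in the gas phase and a barrier is counted from the complex of the two partners. The levels of the diazo partner include the HOMO of partner A at -7.2 eV at B3LYP-D3(BJ)/def2-SVP and the LUMO of partner A at -2.3 eV at B3LYP-D3(BJ)/def2-SVP. The other molecule offers the HOMO of partner B at -8.6 eV at B3LYP-D3(BJ)/def2-SVP and the LUMO of partner B at -3.0 eV at B3LYP-D3(BJ)/def2-SVP. The gap from the HOMO of partner A to the LUMO of partner B at B3LYP-D3(BJ)/def2-SVP, 4.2 eV, is smaller than the gap from the HOMO of partner B to the LUMO of partner A at B3LYP-D3(BJ)/def2-SVP, 6.3 eV.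

Next comes the path that links the complex to the ring. The path has a single stage. The closed ring has a C6-C3 distance of 1.54 Å at the product end of the path, and the optimised saddle point has a C6-C3 distance of 1.97 Å at the transition state. The forecast of 2.15 Å for C6-C3 proved 0.18 Å too long.

The nitrogen-carbon contact is the other ring closure to inspect. Its final value is an N9-C8 distance of 1.55 Å at the product end of the path, against an N9-C8 distance of 2.45 Å at the transition state. The forecast of 2.70 Å for N9-C8 proved 0.25 Å too long.

Distances alone leave open how much bonding exists at the saddle point. The charges are IAO charges and the bond orders are of Wiberg's kind, in the IAO basis, at B3LYP-D3(BJ)/def2-SVP. The new contacts carry a C6-C3 bond order of 0.52 at the transition state and an N9-C8 bond order of 0.21. The bonds already present in the partners stand at a C6-N7 bond order of 1.11, a C3-C8 bond order of 1.33 and an N7-N9 bond order of 2.44. At the transition state, C6-C3 is further along than N9-C8, and along the path C6-C3 changes before N9-C8.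

How far has each new bond come? C6-C3 has made 53% of its change in bond order at the transition state, and N9-C8 has made 24% of its change in bond order. The two forming bonds have made 39% of their change in bond order on average. The blind forecast that the transition state would be central does not hold: the saddle point is early.

Electrons also pass between the molecules on the way to this point. Here partner A has given up 0.26 e of charge at the transition state, and partner B has taken up 0.26 e of charge at the transition state.

The energy of the step remains to be settled. The two ends of the path are separated by a -7.5 kcal/mol reaction energy at PBE0-D3(BJ)/def2-TZVP//B3LYP-D3(BJ)/def2-SVP in the gas phase, in electronic energy, between the minima at the two ends of the path. The height of the climb is the last question. With the saddle point and the minima on both sides kept as optimised at B3LYP-D3(BJ)/def2-SVP, the barrier in electronic energy above the complex of the two partners in the gas phase comes to 21.1 kcal/mol at B3LYP-D3(BJ)/def2-SVP, 22.7 kcal/mol at B3LYP/6-31G(d), 23.0 kcal/mol at M06-2X/6-311+G(d,p), 18.5 kcal/mol at PBE0-D3(BJ)/def2-SVP and 20.0 kcal/mol at PBE0-D3(BJ)/def2-TZVP. The blind forecast of 15.0 kcal/mol for the barrier in electronic energy above the complex of the two partners at PBE0-D3(BJ)/def2-TZVP//B3LYP-D3(BJ)/def2-SVP in the gas phase proved 5.0 kcal/mol too low.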